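Student: What has to happen, bond by bond, in `N#Cc1ccc([CH2:3][CH2:1][O:5][CH:7]=[O:9])cc1>>N#Cc1ccc([CH:3]=[CH2:1])cc1.[O:5]=[CH:7][OH:9]`?

Tutor: H3-O9 has to be made, while H3-C3 and C1-O5 have to be broken. As drawn, from left to right, this step is an ester pyrolysis (syn elimination of an acid from a carboxylic or carbonic ester). Take the left side first. The one molecule there is a formate ester, and its alkyl part is a two-carbon chain. C1 is the methylene carbon bonded to the ester oxygen O5. C3 is the methylene carbon bonded to C1 and to a benzene ring that carries a cyano group para to the chain. C3 holds two hydrogens, and H3 is one of them. O5 is bonded to the formyl carbon C7, which bears one hydrogen and the carbonyl oxygen O9. The right side has two molecules. One is para-cyanostyrene, where C3 and C1 make up the vinyl group and C3-C1 rises to a double bond. The other is formic acid. H3 passes from C3 to O9, and O9 is the hydroxyl oxygen of the acid, with C7-O9 dropping to a single bond. O5 is its carbonyl oxygen, as O5-C7 rises to a double bond. At the transition state, C3, H3, O9, C7, O5 and C1 form a ring of six atoms.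

Reaction energies are differences between the separate, relaxed molecules of the two sides; the comparison is of electronic energies in the gas phase; the geometries come from B3LYP-D3(BJ)/def2-SVP and stay the same at both levels. From B3LYP-D3(BJ)/def2-SVP to ωB97M-V/def2-TZVP this step's reaction energy goes from 17.4 kcal/mol to 16.1 kcal/mol, a shift of -1.3 kcal/mol. Within the class, over 220 counted steps, the shift has a median of -2.0 kcal/mol, eight of ten from -3.3 kcal/mol to -0.9 kcal/mol; among those counted, this step lies inside that span. For a further step of this class, the class's rule gives its reaction energy at ωB97M-V/def2-TZVP as the one at B3LYP-D3(BJ)/def2-SVP less 2.0 kcal/mol, usually to within 1.3 kcal/mol (how far the span above reaches from its median); the margin tells how well the one level can stand in for the other in this class, not how accurate either is. Worked on this step, 17.4 kcal/mol less 2.0 kcal/mol makes 15.4 kcal/mol; the value computed at ωB97M-V/def2-TZVP is 16.1 kcal/mol, 0.7 kcal/mol away, inside the margin.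

How often such an estimate holds was counted on some computed cases of the class; for further cases it may hold less often.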